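`O=c1o[cH:8][cH:5][cH:7][c:6]1C(F)(F)F.[CH:4]#[CH:1]>>O=C1O[C@H:8]2[CH:5]=[CH:7][C@:6]1(C(F)(F)F)[CH:4]=[CH:1]2`

`O=c1o[cH:8][cH:5][cH:7][c:6]1C(F)(F)F.CS[C:4]#[CH:1]>>CS[C:4]1=[CH:1][C@H:8]2OC(=O)[C@:6]1(C(F)(F)F)[CH:7]=[CH:5]2`

Taken from left to right as drawn, the one reaction is a Diels-Alder reaction of a 2-pyrone with an alkyne and so is the other.

Both reactions start from the same pyrone, a six-membered ring of C6, C7, C5, C8, the ring oxygen and the carbonyl carbon, with the trifluoromethyl group on C6 and the ring oxygen on C8. Each left-hand side pairs this pyrone with an alkyne, C4 triple-bonded to C1: in the hydrogen member the plain two-carbon alkyne, in the methylthio member the alkyne with a methylthio group on C4. Each right-hand side is one bridged bicyclic molecule. C6 and C8 are its bridgeheads, joined by three bridges of two atoms each: C7 and C5, C4 and C1, and the carbonyl carbon with the ring oxygen.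

In both members the right-hand side has two bonds that the left-hand side lacks, C6-C4 and C8-C1. No bond between two atoms is gone. C5-C8 and C6-C7 each drop to a single bond, C7-C5 rises to a double bond, and C4-C1, triple on the left, is a double bond on the right.

The one group that is changed stands on C4: a hydrogen atom in the hydrogen member, a methylthio group, bound through sulfur, in the methylthio member. On the left-hand side that group sits on an alkyne carbon, C4, an atom whose bonds change. On the right-hand side it sits on the same atom, now a ring carbon of the C4-C1 double bond and bonded to C6, which carries the trifluoromethyl group.

For both members the reaction energy is taken between the separate, relaxed molecules of the two sides, right-hand side less left-hand side; gas phase and electronic energy are common to the four reaction energies; lower means further towards the negative; at 1.0 kcal/mol or less apart, two reaction energies are too close to call; structures are not part of the comparison: reactants and products are those optimised at B3LYP-D3(BJ)/def2-SVP for both levels.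

The hydrogen member has a reaction energy of -36.8 kcal/mol at M06-2X/def2-TZVP, the methylthio member one of -32.4 kcal/mol; the difference comes to 4.4 kcal/mol, and the lower value belongs to the hydrogen member.

The hydrogen member's reaction energy at ωB97M-V/def2-TZVP amounts to -40.6 kcal/mol, the methylthio member's to -37.3 kcal/mol; the two differ by 3.3 kcal/mol, with the hydrogen member the lower.

Run the methylthio member's reaction forwards and the hydrogen member's backwards, on paper: the energy of that exchange is the methylthio member's reaction energy less the hydrogen member's.

From M06-2X/def2-TZVP to ωB97M-V/def2-TZVP, -3.8 kcal/mol is the shift of the hydrogen member's reaction energy and -4.9 kcal/mol that of the methylthio member's; the difference between the two changes by 1.1 kcal/mol, from +4.4 kcal/mol to +3.3 kcal/mol.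

The count for this class covers 533 pairs built from 315 reactions: a pair's difference changes by a median of 0.5 kcal/mol, against 4.8 kcal/mol for a reaction energy alone, both as sizes; in eight pairs out of ten the change is 0.8 kcal/mol or less; ranking is possible at M06-2X/def2-TZVP for 421 pairs: at ωB97M-V/def2-TZVP the ranking comes out the same in 389, opposite in none, too close to call in 32; that count includes this pair.

If the pair is a new one of this class, estimate the difference at ωB97M-V/def2-TZVP by the one at M06-2X/def2-TZVP; eight times out of ten the two lie within 0.8 kcal/mol; the ranking is kept in 389 of 421 ranked pairs; the 0.5 kcal/mol of a difference compares with 4.8 kcal/mol for a reaction energy on its own: at least double; the 0.8 kcal/mol reflects how the differences scatter, not how accurate either level is.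

Held against that rule, this pair's difference changes by 1.1 kcal/mol, outside the rule's 0.8 kcal/mol; and the hydrogen member keeps the lower reaction energy from M06-2X/def2-TZVP to ωB97M-V/def2-TZVP.

How often such an estimate holds was counted on some computed cases of the class; for further cases it may hold less often.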